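Notes to self, groups on the reacting atoms first, read off `C=[C:4](C)[C@:8](C)(O)[C:2](O)=[O:7]>>C=[C:4](C)[O:7]/[C:2](O)=[C:8](\C)O`. C8 is a stereocentre carrying a methyl group and a hydroxyl group; its neighbour C2 is the carbon of a carboxylic acid, with a hydroxyl group and the carbonyl oxygen O7; its other neighbour C4 is an alkene carbon with a methylene end and a methyl group. A carbon-oxygen bond forms, a carbon-carbon bond breaks, a carbon-carbon single bond becomes a double bond and a carbon-oxygen double bond becomes a single bond: this step and the other members of its class, steps that start from one molecule, taken from two public data sets and computed anew, share this pattern of bonds. Membership goes by the changing bonds and by which of them share an atom, not by what else the molecule bears; the largest member has 10 non-hydrogen atoms.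

The reactant is one small hydroxy acid, and C8 is the link between its alkenyl unit and its acid carbon. In the step, C8-C4 breaks and C4-O7 forms, so the alkenyl unit ends up on oxygen and no longer on carbon. C8-C2 rises to a double bond and C2-O7 drops to a single bond. At the saddle point, C4, C8, C2 and O7 form a ring of four atoms. The product is an enol ether with two new links: O7 now bridges C4 and C2, and a carbon-carbon double bond joins C2 to C8. C2 there bears O7 and a hydroxyl group, and C8, no longer a stereocentre, bears a methyl group and a hydroxyl group.

In this class one molecule passes through the saddle point; its barriers here are measured from the minimum at the reactant end of the path, at B3LYP-D3(BJ)/def2-SVP, gas phase, on that level's own geometries and harmonic frequencies. At absolute zero the vibrations still hold energy, the zero-point energy; its change up to the saddle point corrects the electronic barrier. This step's barrier goes from 89.9 kcal/mol in electronic energy to 87.1 kcal/mol with zero-point energy: by -2.8 kcal/mol. 244 of this class's steps give a median correction of -2.4 kcal/mol; their middle four fifths span -3.3 kcal/mol to -1.3 kcal/mol; the step told here lies inside that range. On a further step of the class take 2.4 kcal/mol off the electronic barrier and keep a margin of 1.1 kcal/mol: that held in at least four of five counted steps. Tried on this step: 89.9 kcal/mol with 2.4 kcal/mol taken off comes to 87.5 kcal/mol; the calculation gives 87.1 kcal/mol: 0.4 kcal/mol off, inside the margin.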